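`N#CC[N:7]=[N+:3]=[N-:1].N#C[C:9](C#N)=[CH2:5]>>N#CC[N:7]1[N:3]=[N:1][CH2:5][C:9]1(C#N)C#N`

`CSc1ccc([N:7]=[N+:3]=[N-:1])cc1.N#C[C:9](C#N)=[CH2:5]>>CSc1ccc([N:7]2[N:3]=[N:1][CH2:5][C:9]2(C#N)C#N)cc1`

Each of the two reactions drawn here, read from left to right, is a 1,3-dipolar cycloaddition of an azide to an alkene.

The single change between the two structures is the group on N7. In the cyanomethyl member that group is a methylene carbon bearing a cyano group; in the 4-(methylthio)phenyl member it is a benzene ring bonded to N7 through one ring carbon, with a methylthio group on the ring carbon opposite. The rest of the drawing is common to both. Each azide has an unbranched chain of three nitrogen atoms, N7, N3 and N1, with the positive formal charge on N3 and the negative one on N1. The alkene is the same molecule in both members: C5 is a methylene end, doubly bonded to C9, and C9 bears two cyano groups. Two bonds form, N7-C9 and N1-C5, joining the terminal nitrogen atoms of the azide to the two alkene carbons. N7-N3 drops to a single bond, and C9-C5 drops to a single bond. The varied group sits directly on N7, an atom that gains a bond, and it stays attached there in the product. Each product is a neutral ring of five atoms, N7, N3, N1, C5 and C9, with a double bond between N3 and N1. C5 is its methylene carbon, C9 holds both cyano groups, and N7 carries the cyanomethyl group in the one product and the 4-(methylthio)phenyl group in the other.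

The energies in both media rest on the geometries optimised in the gas phase; the zero of both barriers is the separated molecules; no lower barrier is named where the two lie within 1.0 kcal/mol; all barriers here are electronic energies from one level, B3LYP-D3(BJ)/def2-SVP.

The barriers in the gas phase are 13.2 kcal/mol for the cyanomethyl member and 9.0 kcal/mol for the 4-(methylthio)phenyl member: the two lie 4.2 kcal/mol apart, and the 4-(methylthio)phenyl member has the lower barrier.

In a conductor-like polarizable continuum model of acetonitrile the calculation gives 14.6 kcal/mol for the cyanomethyl member and 9.7 kcal/mol for the 4-(methylthio)phenyl member: the two lie 4.9 kcal/mol apart, and the 4-(methylthio)phenyl member has the lower barrier.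

Going from the gas phase to the conductor-like model of acetonitrile, the barrier of the cyanomethyl member moves by +1.4 kcal/mol, that of the 4-(methylthio)phenyl member by +0.7 kcal/mol; the gap, the 4-(methylthio)phenyl member's barrier less the cyanomethyl member's, goes from -4.2 kcal/mol to -4.9 kcal/mol: a move of 0.7 kcal/mol.

Over 490 counted pairs, made of 505 reactions of this class, the median size of a barrier's move is 1.4 kcal/mol, that of a gap's move 0.5 kcal/mol; 1.1 kcal/mol or less holds for eight of ten gaps; among the 278 pairs with a called gap in the gas phase the order is the same in the conductor-like model of acetonitrile for 228, the other way round for none and too close to call for 50; this pair is among those counted.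

With a further pair of the class in view, what the gap is in the gas phase serves as the estimate in the conductor-like model of acetonitrile, and 1.1 kcal/mol is what eight of ten keep within; a single barrier is another matter: its median move, 1.4 kcal/mol, is at least twice the gap's, 0.5 kcal/mol; these numbers are on the change of medium alone, not on how true the continuum model is.

This pair's gap moves by 0.7 kcal/mol, within the 1.1 kcal/mol that eight of ten keep; the order of the two holds, with the 4-(methylthio)phenyl member the lower in the gas phase as in the conductor-like model of acetonitrile.

How often such an estimate holds was counted on some computed cases of the class; for further cases it may hold less often.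

With the geometries unchanged, a better level, ωB97M-V/def2-TZVP, gives gas-phase barriers of 19.4 kcal/mol for the cyanomethyl member and 16.8 kcal/mol for the 4-(methylthio)phenyl member.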